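A: How far does one bond of this four-membered ring have to stretch before the ring opens, and what does the opening cost?

B: Start from the drawing.

A: Here is the step: `CC(=O)[N:4]1[CH2:1][CH:8]=[C:2]1CC#N>>CC(=O)/[N:4]=[C:2](\CC#N)[CH:8]=[CH2:1]`

A: As drawn, from left to right, this step is a ring opening of N-acyl-2-azetines to N-acyl-1-azadienes.

B: What has to change?

A: One bond breaks, N4-C1, and no new sigma bond forms. The drawing also rewrites the others: N4-C2 rises to a double bond, C8-C1 rises to a double bond, and C2-C8 drops to a single bond. The acetyl group sits on N4, the cyanomethyl group sits on C2, and C1 is a methylene group that ends up as the terminal carbon of the open chain.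

B: Then there are three things to settle. How long is the breaking bond at the saddle point? How far have the drawn bonds moved there? Does N4 take up electrons as it parts from C1?

A: Begin with the length. The reactant has N4-C1 at 1.48 Å at the reactant end of the path, and the optimised saddle point, with a single imaginary frequency of 619i cm-1, has N4-C1 at 2.06 Å at the transition state.

B: And the progress of that bond?

A: The bond orders are of Wiberg's kind, in the IAO basis and the charges are IAO charges, at B3LYP-D3(BJ)/def2-SVP. N4-C1 has made 47% of its change in bond order at the transition state, with an N4-C1 bond order of 0.55.

B: What about N4-C2, C8-C1 and C2-C8 at that point?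

A: They show an N4-C2 bond order of 1.36, a C8-C1 bond order of 1.33 and a C2-C8 bond order of 1.49. The saddle point is central.

B: Now the two ends of the breaking bond. What happens to their charges?

A: The starting ring has N4 with a charge of -0.17 e at the reactant end of the path and C1 with a charge of -0.13 e. The saddle point has N4 with a charge of -0.27 e at the transition state and C1 with a charge of -0.10 e.

B: Is there any intermediate on the way, and how high is the climb?

A: The path has a single stage. For the energies, unless something else is named, an energy here is a free energy (low modes after Grimme, 1 atm) at ωB97M-V/def2-TZVP on geometries from B3LYP-D3(BJ)/def2-SVP in the gas phase and a barrier is counted from the minimum at the reactant end of the path. The calculation gives a barrier of 34.7 kcal/mol at ωB97M-V/def2-TZVP//B3LYP-D3(BJ)/def2-SVP in the gas phase, in free energy (low modes after Grimme, 1 atm), above the minimum at the reactant end of the path.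

B: Where does the open chain end up?

A: The product lies at a reaction energy of -9.4 kcal/mol at ωB97M-V/def2-TZVP//B3LYP-D3(BJ)/def2-SVP in the gas phase, in free energy (low modes after Grimme, 1 atm), between the minima at the two ends of the path.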